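I begin with what the forecaster could see. It had the two reactants, `O[CH:8]=[O:4]` and `N[CH2:9][CH:6]=O`, and the one product, `N[CH2:9][CH:8](O)[O:4][CH:6]=O`. It had the list of bonds that change. It had nothing from the calculation itself.

I read the structures myself. In the reactants C8 and O4 share a double bond, and C9 and C6 share a single bond. In the product C9 sits on C8, and O4 sits on C6. So C8-C9 forms, C6-O4 forms, and C9-C6 breaks. C8-O4 drops to a single bond. The four reacting atoms make a ring of four at the saddle point.

Now the reasoning of the forecaster. The forecaster pictured a four-centre exchange with the two reacting bonds side by side. It reasoned that no proton moves and that no neighbouring heteroatom relieves any charge, though the second claim is probably mistaken, since the amino and hydroxyl lone pairs can relieve positive charge on C9 and C8. It thought the electron count was that of a thermally forbidden cycle, so it expected a barrier above those of ordinary polar additions. The forecaster judged the help from the amino group to be weak. It thought that the aldehyde group could help O4 bind at C6. It thought the hydroxyl group would make C8 a fair acceptor, which is probably mistaken, since that group donates a lone pair into the carbonyl and makes C8 a poorer acceptor. The forecaster concluded that none of these effects would make the step easy.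

On geometry, the forecaster expected C9-C6 to be stretched beyond a single bond at the transition state. It expected C8-C9 to be somewhat longer still, since it reasoned that C8 has to pyramidalise before it can bond. The forecaster assumed that making and breaking would be roughly balanced, so it expected a central transition state.

Now I turn to the calculation.

The saddle point and the energies are the RGD1 data set's: electronic energies at B3LYP-D3/TZVP in the gas phase, each side as the set optimised it, each molecule on its own. The set assigned the saddle point to this reaction with a trained classifier and reports no path followed from it at a DFT level. Bond orders (Wiberg, IAO basis) and IAO charges are ours, at B3LYP-D3(BJ)/def2-SVP on the set's geometries.

I look at the ring. The saddle point shows lengths of 2.24 Å for C8-C9 and 1.61 Å for C6-O4 and 2.08 Å for C9-C6 at the transition state. Next I ask what the bond orders are. The calculation gives a bond order of 0.28 for C8-C9 and a bond order of 0.41 for C9-C6. On the two forming bonds: the bond order of C6-O4 at the transition state, 0.60, is larger than that of C8-C9, 0.28. For the fourth side of the ring the calculation gives a bond order of 1.19 for C8-O4 at the transition state. On how far each has come: C8-C9 has made 29% of its change in bond order, and C9-C6 has made 59% of its change in bond order. For the whole ring, the three forming and breaking bonds have made 47% of their change in bond order on average.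

Now the energies. The calculation gives a barrier above the separate reactants that comes to 61.7 kcal/mol. Beside it stands a reaction energy that comes to -15.7 kcal/mol. For the way back the calculation gives a reverse barrier above the product that comes to 77.4 kcal/mol.

I go through the verdicts one by one. On the barrier: the blind forecast of 70.0 kcal/mol for the barrier lies 8.3 kcal/mol over the calculated value. On the forming carbon-carbon bond: the blind forecast of 2.15 Å for C8-C9 at the transition state is 0.09 Å shorter than the calculated value and counts as a hit. On the breaking bond: the forecast of 2.10 Å for C9-C6 is 0.02 Å longer than the calculated value and counts as a hit. On the position of the saddle point: the blind forecast that the transition state would be central holds: the transition state is central.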